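The step `C[C:1](/[CH:3]=[CH:5]/c1ccc(Br)cc1)=[N+:4]=[N-:2]>>C[C:1]1=[CH:3][C@H:5](c2ccc(Br)cc2)[N:2]=[N:4]1` has one bond to make, C5-N2, and none to break. As drawn, from left to right, this step is a 1,5-electrocyclisation of a vinyldiazo compound to a 3H-pyrazole. In the reactant, C1 is the diazo carbon: it carries the methyl group, it is joined to C3, and it is double-bonded to N4, which bears the formal positive charge. The terminal nitrogen, N2, bears the formal negative charge and is also double-bonded to N4. C3 and C5 are the two carbons of the alkene, and C5 carries a hydrogen and the bromophenyl group, with the bromine para to C5. Read along the chain, the atoms run C5, C3, C1, N4, N2, so joining the two ends closes a ring. The product as drawn contains a five-membered ring with two adjacent nitrogen atoms. In that product C3-C1 rises to a double bond and C5-C3 and C1-N4 drop to single bonds, while N4-N2 is drawn double on both sides. C5 now has four single bonds, to N2, to C3, to a hydrogen and to the bromophenyl group, and it is a stereocentre as drawn. The product carries no formal charges.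

What the drawings leave open is the path between the two ends. Throughout, the bond orders are of Wiberg's kind, in the IAO basis. Here the level is B3LYP-D3(BJ)/def2-SVP in the gas phase, energies are told in electronic energy and a barrier is measured from the minimum at the reactant end of the path, save where something else is named. Where does the transition state lie? The transition state is reached at 36% of the stretch of the path in which the bonds change. At that point the atoms to look at are C5 and N2, the two ends of the new bond. The point at 36% of the stretch of the path in which the bonds change has an electronic energy at B3LYP-D3(BJ)/def2-SVP in the gas phase of 22.1 kcal/mol above the minimum at the reactant end of the path, with 2.27 Å for C5-N2 (bond order 0.38). How high is the barrier? The calculation arrives at a barrier that comes to 22.1 kcal/mol in electronic energy above the minimum at the reactant end of the path at B3LYP-D3(BJ)/def2-SVP in the gas phase. Beside it stands a barrier that comes to 22.5 kcal/mol in electronic energy above the minimum at the reactant end of the path at ωB97M-V/def2-TZVP//B3LYP-D3(BJ)/def2-SVP in the gas phase. How far has the bond change come at the transition state? Judged by how far the bond change has come at the transition state, 34% (under 40% early, over 60% late), the transition state is early; the per cent of the stretch says where it lies on the way, which is another measure. Along the path the bonds change in one stage. Where on the path has C5-N2 made half of its change? C5-N2 has made half of its change by 49% of the stretch of the path in which the bonds change. C5-N2 is again the bond to look at in the next point. The point at 74% of the stretch of the path in which the bonds change has an electronic energy at B3LYP-D3(BJ)/def2-SVP in the gas phase of 14.5 kcal/mol above the minimum at the reactant end of the path, with 1.82 Å for C5-N2 (bond order 0.76). At 74% of that stretch the path is not yet at its end: the energy there lies 17.0 kcal/mol above the minimum at the product end of the path. For the whole step, the calculation finds a reaction energy of -2.5 kcal/mol in electronic energy between the minima at the two ends of the path at B3LYP-D3(BJ)/def2-SVP in the gas phase. On the same geometries the more reliable ωB97M-V/def2-TZVP gives this step a reaction energy of -13.0 kcal/mol.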